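The fork: the same two molecules go in on both paths, the diene `[CH2:8]=[CH:2][CH:3]=[CH2:4]` and the aldehyde `O=C/[CH:6]=[CH:7]/Cl`, and the paths go by the names endo and exo. Written out, the endo path is `[CH2:8]=[CH:2][CH:3]=[CH2:4].O=C/[CH:6]=[CH:7]/Cl>>O=C[C@H:6]1[CH2:8][CH:2]=[CH:3][CH2:4][C@@H:7]1Cl` and the exo path is `[CH2:8]=[CH:2][CH:3]=[CH2:4].O=C/[CH:6]=[CH:7]/Cl>>O=C[C@@H:6]1[CH2:8][CH:2]=[CH:3][CH2:4][C@H:7]1Cl`. The bond list is identical for the two, and the name is what separates them.

Reading the structures, for my own later use. In the diene, C8 and C4 are the two methylene ends, with C2 and C3 between them. In the aldehyde, C6 carries the formyl group, C7 carries the chlorine, and a double bond joins the two. Two bonds form: C8-C6 and C4-C7. Each one joins a diene end to an alkene carbon, but the two are different as drawn: C8 lands on the carbon with the formyl group, C4 on the carbon with the chlorine. C2-C3 rises to a double bond. C8-C2, C3-C4 and C6-C7 each drop to a single bond. C6, C8, C2, C3, C4 and C7 close a six-membered ring. The chlorine and the formyl group stay on their carbons and appear nowhere in the list of changing bonds. The drawn products are `O=C[C@H:6]1[CH2:8][CH:2]=[CH:3][CH2:4][C@@H:7]1Cl` for endo and `O=C[C@@H:6]1[CH2:8][CH:2]=[CH:3][CH2:4][C@H:7]1Cl` for exo, with the same connections and different stereo marks at C6 and C7. These are mirror images, and the hand drawn is arbitrary: each path gives both enantiomers.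

A note on terms for later: by bond order is meant the Wiberg bond order in the IAO basis, by charge the IAO charge, at B3LYP-D3(BJ)/def2-SVP.

Open questions: how long are the two forming bonds at each transition state, how high is each barrier, and which new bond has come further on each path?

Endo path. The reacting atoms form a ring of six atoms at the transition state, and the diene is s-cis. Looking at the two forming bonds, C8-C6 at the endo transition state, 2.48 Å, is longer than C4-C7, 2.09 Å.

Exo path. Here too the reacting atoms form a ring of six atoms, with an s-cis diene. On this path, C8-C6 at the exo transition state, 2.49 Å, is longer than C4-C7, 2.08 Å.

Now the heights of the two saddle points. Energies are given in electronic energy at ωB97M-V/def2-TZVP//B3LYP-D3(BJ)/def2-SVP in the gas phase, unless something else is named, and a barrier is counted from the separated molecules. Setting the two paths side by side, going from the endo path to the exo path raises the barrier in electronic energy above the separated molecules at ωB97M-V/def2-TZVP//B3LYP-D3(BJ)/def2-SVP in the gas phase by 1.1 kcal/mol, from 17.5 kcal/mol to 18.6 kcal/mol. The endo path is favoured over the exo path, of the paths computed.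

Next, what the two transition states look like beside each other, one question at a time. Which new bond has come further at the endo transition state? In the calculation, at the endo transition state, C4-C7 is further along than C8-C6. And on the exo path? C4-C7 is further along than C8-C6 at the exo transition state. Where do the transition states sit along their paths? For this pair, the transition state is early in both paths. Can distances or charges at the saddle points tell the paths apart? The two paths are about the same in the C8-C6 distance, the C4-C7 distance, the charge on C8, the charge on C4, the charge on C6 and the charge on C7, all at the transition state.

What about the two products, with their shared connections? The reaction energy in electronic energy between the separate, relaxed molecules of the two sides at ωB97M-V/def2-TZVP//B3LYP-D3(BJ)/def2-SVP in the gas phase on the endo path, -47.4 kcal/mol, and that on the exo path, -47.4 kcal/mol, are about the same.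

Last entry for these notes: the two barriers at the level used for the geometries, to read beside the gap above. There, the barrier in electronic energy above the separated molecules at B3LYP-D3(BJ)/def2-SVP in the gas phase on the exo path, 11.8 kcal/mol, is higher than that on the endo path, 10.7 kcal/mol.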